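In `C/[CH:5]=[C:4](/C)[O:8][B:3](C)C.FC[CH:7]=[O:9]>>C[C@H:5]([C:4](C)=[O:8])[C@@H:7](CF)[O:9][B:3](C)C`, C5-C7 and B3-O9 have to be made and O8-B3 has to be broken.

The step drawn here, read from left to right, is an aldol addition of a boron enolate to an aldehyde over a ring of six in which boron passes from the enolate's oxygen to the aldehyde's.

On the left stand two molecules. One is the dimethylboron enolate of butanone: O8 sits between C4 and B3, and B3 carries two methyl groups. C4 also carries a methyl group and is double-bonded to C5, which bears one hydrogen and a methyl group. As drawn, the methyl group on C5 lies trans to the methyl group on C4. The other molecule is fluoroacetaldehyde, whose carbonyl carbon C7 bears one hydrogen and a fluoromethyl group and is double-bonded to O9.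

On the right stands a single molecule, a methyl ketone with O8 as its carbonyl oxygen. C4-O8 rises to a double bond, and C5-C4 drops to a single bond. O9-C7 also drops to a single bond, and O9 now links C7 to boron. C5 and C7 are both stereocentres in this product, each drawn with a defined configuration.

Both levels are run on one set of geometries, from B3LYP-D3(BJ)/def2-SVP; each reaction energy is taken between the separate, relaxed molecules of the two sides; all energies are electronic energies in the gas phase. This step's reaction energy is -33.1 kcal/mol at B3LYP-D3(BJ)/def2-SVP and -26.5 kcal/mol at B3LYP-D3(BJ)/def2-TZVP: a shift of +6.6 kcal/mol. For this class (54 counted steps), the median shift is +4.9 kcal/mol and eight of ten fall between +3.9 kcal/mol and +5.6 kcal/mol; this step is among those counted and lies over that span. For a further step of this class, add 4.9 kcal/mol to its reaction energy at B3LYP-D3(BJ)/def2-SVP to estimate the one at B3LYP-D3(BJ)/def2-TZVP, with a margin of 1.0 kcal/mol (how far that span reaches from its median); the margin is on the shift between the two levels alone, not on how accurate either level is. On this step: -33.1 kcal/mol plus 4.9 kcal/mol gives -28.2 kcal/mol; the value computed at B3LYP-D3(BJ)/def2-TZVP is -26.5 kcal/mol, 1.7 kcal/mol away, outside the margin.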